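`C[O:5][C:1](C)(C)[CH2:8][NH:4]N`

What happens to the bonds in this step, and how high is the barrier the molecule has to pass?

Read the groups off the drawing, where a methoxy group sits on C1 and a two-nitrogen chain sits on the neighbouring C8: `C[O:5][C:1](C)(C)[CH2:8][NH:4]N>>C[O:5][CH2:8][C:1](C)(C)[NH:4]N`. The bonds that change in this step: a carbon-nitrogen bond forms, a carbon-oxygen bond forms, a carbon-nitrogen bond breaks and a carbon-oxygen bond breaks; the members of its class, steps that start from one molecule, drawn from two public data sets and recomputed here, share this pattern. The sorting looks at the changing bonds and at which of them share an atom, at nothing beyond in the molecule; the members hold up to 9 non-hydrogen atoms.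

Take the reactant atom by atom. C1 carries no hydrogen: it bears O5, two methyl groups and C8. O5 is bonded to C1 and to the methyl carbon of the methoxy group. C8 is a methylene carbon, joined to C1 and to N4. N4 bears one hydrogen and the terminal amino group, and it is the inner nitrogen of the chain.

Now the changes. C1-O5 breaks, which takes the oxygen off C1, and C8-N4 breaks, which takes the nitrogen off C8. C1-N4 forms and C8-O5 forms in the same step. At the saddle point, C1, O5, C8 and N4 form a ring of four atoms. In the product `C[O:5][CH2:8][C:1](C)(C)[NH:4]N`, C1 now bears the nitrogen chain through N4, and C8 bears the methoxy group through O5.

In this class one molecule passes through the saddle point; its barriers here are measured from the minimum at the reactant end of the path, at B3LYP-D3(BJ)/def2-SVP, gas phase, on that level's own geometries and harmonic frequencies. Vibrations keep half a quantum each even at absolute zero: the zero-point energy; its change on the way to the saddle point goes into the barrier. This step's barrier goes from 79.5 kcal/mol in electronic energy to 75.1 kcal/mol with zero-point energy: by -4.4 kcal/mol. Over 104 counted steps of the class: a median correction of -4.0 kcal/mol, -4.6 kcal/mol to -2.8 kcal/mol for four in five; this step's correction lies inside that range. The rule to carry over: electronic barrier less 4.0 kcal/mol gives the barrier with zero-point energy, within 1.2 kcal/mol for at least four in five counted steps. On this step the rule predicts 75.5 kcal/mol, the calculation finds 75.1 kcal/mol, 0.4 kcal/mol away, inside the margin.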